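Let us begin with what stands on the board, the propanoyl member as drawn: `[N-:4]=[N+:6]=[O:2].CCC(=O)/[CH:8]=[CH:9]/C>>CCC(=O)[C@@H:8]1[O:2][N:6]=[N:4][C@H:9]1C`. Its three-atom partner is `[N-:4]=[N+:6]=[O:2]`, and its alkene is `CCC(=O)/[CH:8]=[CH:9]/C`. C8 carries the carbonyl carbon of the propanoyl group directly, and C9 carries a methyl group. Two bonds form, O2-C8 and N4-C9, and C8-C9 and O2-N6 each drop to a single bond. The product has a five-membered ring.

Now we make the one change. The cyanomethyl member has the same three-atom partner and the alkene `C/[CH:9]=[CH:8]/CC#N`, where C8 carries a methylene group and the cyano group sits on that methylene. C9 keeps its methyl group. The change sits on C8, an atom that gains a bond.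

What should that change do to the barrier? The forecaster reasoned that the cyano group could act only inductively through the saturated carbon and could not conjugate with the alkene. It expected the empty orbital of that alkene to be high and nearly unpolarized. The forecaster reasoned that the carbonyl on C8 would pull the empty orbital down and concentrate it on C9. That orbital should then meet the filled orbital of the terminal nitrogen N4 at C9. The forecaster concluded that the propanoyl member would have the lower barrier and guessed a size for the gap.

What follows is electronic energy at ωB97M-V/def2-TZVP on geometries from B3LYP-D3(BJ)/def2-SVP in the gas phase, with each barrier counted from the separated molecules, wherever nothing else is named. The blind forecast that the propanoyl member would have the lower barrier holds: the barrier in electronic energy above the separated molecules at ωB97M-V/def2-TZVP//B3LYP-D3(BJ)/def2-SVP in the gas phase for the propanoyl member, 29.0 kcal/mol, is lower than that for the cyanomethyl member, 30.2 kcal/mol. On the size of the gap, the blind forecast of 3.0 kcal/mol for the gap by which the propanoyl member would lie below the other, both barriers taken in electronic energy above the separated molecules at ωB97M-V/def2-TZVP//B3LYP-D3(BJ)/def2-SVP in the gas phase, came out 1.8 kcal/mol too large, which counts as a hit. In the calculation, the barrier in electronic energy above the separated molecules at ωB97M-V/def2-TZVP//B3LYP-D3(BJ)/def2-SVP in the gas phase of the propanoyl member lies 1.2 kcal/mol below that of the cyanomethyl member.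

Now we look at the two transition states, one bond at a time. The group that differs stands on C8. The bond to ask about next is O2-C8. The propanoyl saddle point shows 2.11 Å for O2-C8 and 1.92 Å for N4-C9 at the transition state of the propanoyl member. Its cyanomethyl counterpart shows 2.08 Å for O2-C8 and 2.01 Å for N4-C9 at the transition state of the cyanomethyl member. We need one convention for how far each bond has come: the bond orders are of Wiberg's kind, in the IAO basis, at B3LYP-D3(BJ)/def2-SVP. The two members are about the same in the O2-C8 distance and the mean share of their change in bond order that the two forming bonds have made, all at the transition state.

N4-C9 closes at C9, the carbon with the methyl group. Side by side, N4-C9 at the transition state of the propanoyl member, 1.92 Å, is shorter than that bond at the transition state of the cyanomethyl member, 2.01 Å. Within the propanoyl member, at the transition state of the propanoyl member, N4-C9 is further along than O2-C8. How evenly do the two forming bonds change? The synchronicity at the transition state of the cyanomethyl member, 0.88, is larger than that at the transition state of the propanoyl member, 0.81. And where does each step end, once the ring stands? The reaction energy in electronic energy between the separate, relaxed molecules of the two sides at ωB97M-V/def2-TZVP//B3LYP-D3(BJ)/def2-SVP in the gas phase for the propanoyl member, -10.3 kcal/mol, is higher than that for the cyanomethyl member, -13.2 kcal/mol.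

Does the N4-C9 distance at the transition state go along with the barrier in this pair?

In this pair the lower barrier in electronic energy above the separated molecules at ωB97M-V/def2-TZVP//B3LYP-D3(BJ)/def2-SVP in the gas phase goes with the shorter N4-C9 distance at the transition state.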